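`C[C:2]#[N+:5][S-:9].[CH:3]#[CH:8]`

A methyl group sits on C2, and it is the one group on any reacting atom that is something other than hydrogen. The reaction as drawn is `C[C:2]#[N+:5][S-:9].[CH:3]#[CH:8]>>C[c:2]1[n:5][s:9][cH:8][cH:3]1`.

What stands next to that methyl group in the first reactant? In `C[C:2]#[N+:5][S-:9]`, C2 is joined to N5 by a triple bond, and N5 is joined to S9 by a single bond. The three atoms form a chain with the methyl group at one end and S9 at the other. N5 carries a formal positive charge and S9 a formal negative charge. Neither of these two atoms bears a group of any kind: N5 has C2 and S9 as its neighbours, and S9 has N5 alone.

What does the second reactant bring? In `[CH:3]#[CH:8]`, C3 and C8 are joined by a triple bond, and each bears one hydrogen. It has no other group and no formal charge.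

As drawn, from left to right, this step is a 1,3-dipolar cycloaddition of a nitrile sulfide to an alkyne.

Which bonds are new? Two bonds form, C2-C3 and S9-C8. The carbon end of the nitrile sulfide thus joins one carbon of the alkyne, and its sulfur end joins the other. As drawn, no bond breaks: every link between atoms in the reactants is still there in the product.

What becomes of the two triple bonds? C2-N5 and C3-C8 are both drawn triple on the left. In `Cc1ccsn1` both are bonds of a ring, and neither is drawn triple there.

What does the product look like? It holds a five-membered ring, and its formal charges are gone. Going round that ring one meets C2, N5, S9, C8 and C3, and then C2 again. The methyl group still sits on C2, which now stands between N5 and C3. C3 and C8 each keep their one hydrogen, and C8 is now bonded to S9. N5 and S9 bear no group on the product's ring, and they remain neighbours.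

Energies are electronic, at B3LYP-D3(BJ)/def2-SVP in the gas phase, counted from the complex of the two partners; how far a bond has come means the share made of its change in Wiberg bond order between the path's two ends.

12.3 kcal/mol is the barrier, -76.5 kcal/mol the reaction energy.

At the saddle point C2-C3 measures 2.27 Å (bond order 0.24) and S9-C8 measures 2.80 Å (bond order 0.22).

18%: so far, on the mean, the two forming bonds have come at the saddle point; over 205 steps of the class, computed alike, the median is 18%, and the middle eight tenths run from 16% to 20%: this step lies inside that span.

Cut in two at their median reaction energy, -75.4 kcal/mol, these steps part so: the more downhill half has its saddle points at a median of 17%, the other half at 19%: in this class the bonds have come less far at the saddle points of the more downhill steps; this step is of the more downhill half.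

Three classes, computed alike and ordered by their median reaction energies, each with that median and, behind it, the median of how far the bonds have come at its saddle points: this step's class, 205 steps: -75.4 kcal/mol, 18%; a cycloreversion of a primary ozonide to a carbonyl oxide and a carbonyl compound, 32 steps: -10.1 kcal/mol, 54%; an electrocyclic ring opening of a cyclobutene, 210 steps: -9.5 kcal/mol, 45%.

On a next step of this step's class allow for 2 points to either side of the class's median: eight of ten or more of its steps lie within that; less far the more downhill that next step is.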